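Look at the two molecules as drawn, and begin with what sits on the reacting atoms. The diene `[CH2:3]=[CH:9][CH:1]=[CH2:7]` is an open chain of four carbons, C3, C9, C1 and C7, and it carries only hydrogens. The partner `CO[C:2]1=[CH:8]CCC1=O` is a five-membered ring with a ketone in it. Its alkene carbons are C2 and C8. C2 bears the methoxy group and is bonded directly to the ketone carbon. C8 bears one hydrogen and is bonded to a ring methylene.

Now, what has to happen to these atoms? Take the bonds one at a time. C3-C2 forms, and C7-C8 forms, giving two new bonds. C9-C1 rises to a double bond. C3-C9, C1-C7 and C2-C8 each drop to a single bond. You can see the whole change here: `[CH2:3]=[CH:9][CH:1]=[CH2:7].CO[C:2]1=[CH:8]CCC1=O>>CO[C@:2]12C(=O)CC[C@H:8]1[CH2:7][CH:1]=[CH:9][CH2:3]2`.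

So where is the fork? The list of bonds is the same on both paths, and each transition state has a ring of six reacting atoms. The two paths differ in the geometry of approach: one is exo, the other endo.

What might you expect from the structures by themselves? The forecaster reasoned that a stabilizing overlap would link the carbonyl carbon to C1 and C9 on the endo path. It expected a mild repulsion between the methoxy oxygen and the diene on the exo path. The forecaster judged that both effects would favour endo. The forecaster expected that the endo path would have the lower barrier.

Now you need energies, and what follows is electronic energy at ωB97M-V/def2-TZVP on geometries from B3LYP-D3(BJ)/def2-SVP in the gas phase wherever nothing else is named, with each barrier counted from the separated molecules. The blind forecast that the endo path would have the lower barrier does not hold: the barrier in electronic energy above the separated molecules at ωB97M-V/def2-TZVP//B3LYP-D3(BJ)/def2-SVP in the gas phase on the exo path, 21.7 kcal/mol, and that on the endo path, 21.1 kcal/mol, are about the same.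

How wide is the gap between the two? The barrier in electronic energy above the separated molecules at ωB97M-V/def2-TZVP//B3LYP-D3(BJ)/def2-SVP in the gas phase of the endo path and that of the exo path lie 0.6 kcal/mol apart, which counts as about the same. What verdict can you give, then? The endo path and the exo path lie too close to name a winner.

Next, look inside the transition states, where bond orders and charges come in: the charges are IAO charges and the bond orders are of Wiberg's kind, in the IAO basis, at B3LYP-D3(BJ)/def2-SVP. Where on the path do these structures stand? The transition state is early in both paths. Now take the two new bonds, C3-C2 and C7-C8, and ask how far each has come. At the exo transition state, C3-C2 is less advanced than C7-C8, and at the endo transition state, C7-C8 is further along than C3-C2.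

What happens when you set the two saddle points side by side? The two paths are about the same in the share of its change in bond order that C3-C2 has made, the share of its change in bond order that C7-C8 has made, the charge on C3, the charge on C7, the charge on C2 and the charge on C8, all at the transition state.

And what about the end of the reaction? Both paths arrive at `CO[C@@]12CC=CC[C@@H]1CCC2=O`. The reaction energy in electronic energy between the separate, relaxed molecules of the two sides at ωB97M-V/def2-TZVP//B3LYP-D3(BJ)/def2-SVP in the gas phase on the exo path, -39.3 kcal/mol, and that on the endo path, -39.3 kcal/mol, are about the same.

One more pair of numbers comes from the method that made the geometries. The exo path has a barrier on the exo path of 13.0 kcal/mol in electronic energy above the separated molecules at B3LYP-D3(BJ)/def2-SVP in the gas phase. The endo path comes to a barrier on the endo path of 12.0 kcal/mol in electronic energy above the separated molecules at B3LYP-D3(BJ)/def2-SVP in the gas phase.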